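Consider `COC[C:1](=[CH2:7])[CH2:8][O:6][C:5](SC)=[S:2]>>COC[C:1]([CH2:7][S:2][C:5](SC)=[O:6])=[CH2:8]`, the methoxymethyl member, and `CO[C:1](=[CH2:7])[CH2:8][O:6][C:5](SC)=[S:2]>>CO[C:1]([CH2:7][S:2][C:5](SC)=[O:6])=[CH2:8]`, the methoxy member. The two reactions shown share their class: either one, taken from left to right as drawn, is a [3,3] rearrangement of an O-allylic thiono compound to the S-allylic thiolo compound, drawn as one step.

Both reactions have the same reacting atoms under the same labels: S2, C5, O6, C8, C1 and C7. Common to both as well is the methylthio group on C5. The left-hand side of each reaction holds one molecule, with O6 on the methylene carbon C8 and with S2 as the thiocarbonyl sulfur on C5. The right-hand side also holds one molecule, with S2 on the methylene carbon C7 and with O6 as the carbonyl oxygen on C5. The S2-C7 bond forms and the O6-C8 bond breaks. C5-O6 rises to a double bond, and S2-C5 drops to a single bond. C8-C1 rises to a double bond, and C1-C7 drops to a single bond. The one group that is changed stands on C1, an atom whose bonds change, and it stands there on both sides of each reaction. In the methoxymethyl member, C1 carries a methoxymethyl group, with a methylene carbon between C1 and the oxygen of the group. In the methoxy member, C1 carries a methoxy group, and the oxygen of the group is bonded directly to C1.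

Two reaction energies within 1.0 kcal/mol of each other are too close to call; otherwise the more negative one is named as the lower; the reaction energies compared are electronic ones, for the gas phase; reactants and products keep the structures optimised at B3LYP-D3(BJ)/def2-SVP, at whichever level their energy is computed; a reaction energy is, for both members, the difference between the reactant and the product, each at its lowest located minimum, left-hand side subtracted from right-hand side. At B3LYP-D3(BJ)/def2-SVP, -12.9 kcal/mol is computed as the reaction energy of the methoxymethyl member, -14.6 kcal/mol as that of the methoxy member: the methoxy member is lower in reaction energy by 1.7 kcal/mol. The reaction energies at ωB97M-V/def2-TZVP are -15.0 kcal/mol (the methoxymethyl member) and -16.1 kcal/mol (the methoxy member): a difference of 1.1 kcal/mol, and the methoxy member lies lower. Run the methoxy member's reaction forwards and the methoxymethyl member's backwards, on paper: the energy of that exchange is the methoxy member's reaction energy less the methoxymethyl member's. The shifts from B3LYP-D3(BJ)/def2-SVP to ωB97M-V/def2-TZVP are -2.1 kcal/mol (the methoxymethyl member) and -1.5 kcal/mol (the methoxy member); the difference was -1.7 kcal/mol and becomes -1.1 kcal/mol: a change of 0.6 kcal/mol. In this class, where 143 pairs of 121 reactions are counted, this change of level shifts a reaction energy by 1.5 kcal/mol and the difference within a pair by 0.4 kcal/mol, median sizes; in eight pairs out of ten the difference changes by at most 0.7 kcal/mol; a lower member is named at B3LYP-D3(BJ)/def2-SVP in 64 pairs; at ωB97M-V/def2-TZVP that member stays lower in 50, gives way in none, and the call is too close in 14; this pair is part of that count. If the pair is a new one of this class, the difference at B3LYP-D3(BJ)/def2-SVP serves as the estimate at ωB97M-V/def2-TZVP, to within 0.7 kcal/mol eight times out of ten; the ranking is kept in 50 of 64 ranked pairs; one reaction energy alone shifts by 1.5 kcal/mol in the median, at least double the 0.4 kcal/mol of a difference; the 0.7 kcal/mol reflects how the differences scatter, not how accurate either level is. In this pair the difference changes by 0.6 kcal/mol, within the rule's 0.7 kcal/mol; and the methoxy member keeps the lower reaction energy from B3LYP-D3(BJ)/def2-SVP to ωB97M-V/def2-TZVP.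

How often such an estimate holds was counted on some computed cases of the class; for further cases it may hold less often.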